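`C[S@:6](=[O:10])[C:5](C)(C)[CH2:4]CCC#N`

The sulfoxide `C[S@@:6](=[O:10])[C:5](C)([CH3:8])CCCC#N` has a sulfur atom, S6, bonded to a methyl group, to the oxygen O10 and to the quaternary carbon C5. C5 bears two methyl groups and a chain of three methylene groups that ends in a cyano group. The methylene group next to C5 is C4, and one of the two methyl groups on C5 is C8. Each of the two reactions drawn for this molecule takes a hydrogen from one of these carbons to O10. The two reactions are drawn from mirror images of the sulfoxide, but either enantiomer can take either path.

The methyl hydrogen path is drawn as `C[S@@:6](=[O:10])[C:5](C)(CCCC#N)[CH3:8]>>C[S:6][OH:10].C[C:5](CCCC#N)=[CH2:8]`. Here H8-O10 forms, H8-C8 breaks, C5-S6 breaks, S6-O10 drops to a single bond, and C8-C5 rises to a double bond. The methylene hydrogen path is drawn as `C[S@:6](=[O:10])[C:5](C)(C)[CH2:4]CCC#N>>C[S:6][OH:10].C[C:5](C)=[CH:4]CCC#N`. Here H4-O10 forms, H4-C4 breaks, C5-S6 breaks, S6-O10 drops to a single bond, and C4-C5 rises to a double bond. Each path therefore forms one bond and breaks two. Both release `CSO`, and the sulfur keeps its methyl group throughout. The paths part in the alkene. In `[CH2:8]=[C:5](C)CCCC#N` the double bond joins a methylene end to C5, which keeps one methyl group and the chain. In `C[C:5](C)=[CH:4]CCC#N` it joins C5, which keeps both methyl groups, to C4, which keeps the rest of the chain. The cyano group is untouched in both drawn reactions.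

One would expect the breaking of C5-S6 to contribute about equally on both paths. The forecaster reasoned that the paths would differ in the hydrogen transferred and in the alkene taking shape. It reasoned that a secondary hydrogen on C4 would be easier to remove than a primary hydrogen of a methyl group. The forecaster argued that the trisubstituted double bond growing between C5 and C4 would lend stabilisation along the path and not only in the product. The forecaster assumed that the cyano group would be too remote to matter. The forecaster thought that the extra alkyl substituent on C4 would add some cost at the transition state, but it judged that the electronic advantage would outweigh that cost. The forecaster expected that the methylene hydrogen path would have the lower barrier.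

Unless the sentence names something else, read every energy as electronic energy at ωB97M-V/def2-TZVP on geometries from B3LYP-D3(BJ)/def2-SVP in the gas phase and every barrier as measured from the reactant at its lowest located minimum. On the two barriers, the blind forecast that the methylene hydrogen path would have the lower barrier does not hold: the barrier in electronic energy above the reactant at its lowest located minimum at ωB97M-V/def2-TZVP//B3LYP-D3(BJ)/def2-SVP in the gas phase on the methyl hydrogen path, 34.8 kcal/mol, and that on the methylene hydrogen path, 34.8 kcal/mol, are about the same.

The next question is how each transition state is built. Charges are IAO charges and bond orders are Wiberg bond orders in the IAO basis, at B3LYP-D3(BJ)/def2-SVP. The transition state is central in both paths. H8 moves from C8 to O10, and in the optimised structure H8-O10 has made 47% of its change in bond order at the transition state of the methyl hydrogen path, while H8-C8 has made 49% of its change in bond order. H8-C8 and H8-O10 are about equally far along at the transition state of the methyl hydrogen path. H4 moves from C4 to O10, and here H4-O10 has made 47% of its change in bond order at the transition state of the methylene hydrogen path, while H4-C4 has made 48% of its change in bond order. In this structure too the two bonds to the moving hydrogen can be set side by side: at the transition state of the methylene hydrogen path, H4-C4 and H4-O10 are about equally far along.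

Set directly against each other, the barrier in electronic energy above the reactant at its lowest located minimum at ωB97M-V/def2-TZVP//B3LYP-D3(BJ)/def2-SVP in the gas phase of the methylene hydrogen path and that of the methyl hydrogen path lie 0.0 kcal/mol apart, which counts as about the same. The methylene hydrogen path and the methyl hydrogen path lie too close to name a winner.

What, then, can be compared between the two structures? The two paths are about the same in the share of its change in bond order that C5-S6 has made, the charge on C5, the charge on S6 and the charge on O10, all at the transition state. Each path has its own transferred hydrogen and its own carbon that gives it up. The calculation places 0.23 e on H8 at the transition state of the methyl hydrogen path and -0.44 e on C8. The counterparts are 0.22 e on H4 at the transition state of the methylene hydrogen path and -0.28 e on C4.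

As for the products, the reaction energy in electronic energy between the separate, relaxed molecules of the two sides at ωB97M-V/def2-TZVP//B3LYP-D3(BJ)/def2-SVP in the gas phase on the methyl hydrogen path, 17.5 kcal/mol, and that on the methylene hydrogen path, 16.8 kcal/mol, are about the same. A second pair of barriers completes the comparison: the barrier in electronic energy above the reactant at its lowest located minimum at B3LYP-D3(BJ)/def2-SVP in the gas phase on the methyl hydrogen path, 23.3 kcal/mol, and that on the methylene hydrogen path, 22.6 kcal/mol, are about the same.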